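Notes to self on this step. The forecaster could see the structures, the bonds that change, the level, the medium and what was asked, but it could see no number from the calculation. The reaction as drawn is `CO[C:1](=O)[CH-:3]S(C)(=O)=O.C=C(CC)[CH:2]=[O:5]>>C=C(CC)[C@H:2]([C@H:3](S(C)(=O)=O)[C:1](=O)OC)[O-:5]`. As drawn, from left to right, this step is a 1,2-addition of a nucleophile to the carbonyl group of an unsaturated carbonyl compound. Partner A is `CO[C:1](=O)[CH-:3]S(C)(=O)=O`, which bears C1 and C3, and partner B is `C=C([CH:2]=[O:5])CC`, which bears C2 and O5.

First, what the drawing gives away. C3 carries the formal negative charge and is bonded to the ester carbon C1 and to the sulfur of the methylsulfonyl group. C2 is the aldehyde carbon, doubly bonded to O5, and it also bears the alkene carbon with its ethyl group. C3-C2 forms, C2-O5 drops to a single bond, and O5 carries the negative charge on the product side. The alkene is drawn the same on both sides. C2 and C3 each keep one hydrogen and are drawn as stereocentres in the product.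

Now the forecast. The forecaster reasoned that the ester and sulfonyl groups would both spread the negative charge on C3. It concluded that C3 would be a soft, reluctant donor. The forecaster thought that conjugation with the vinyl group would somewhat deactivate the carbonyl. It reasoned that moving charge onto the less delocalized O5 would cost energy. The barrier was expected to lie above that of an unstabilized enolate adding to an aldehyde, while staying accessible. The forecaster expected the addition to be only mildly favourable or near thermoneutral. It argued that bond formation would have to be advanced before the charge arriving on O5 paid off. The forming bond was expected to be shorter than with a very reactive nucleophile. The forecaster concluded that the transition state would be late.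

How high is the climb? Unless something else is named, an energy here is an electronic energy at ωB97M-V/def2-TZVP on geometries from B3LYP-D3(BJ)/ma-def2-SVP (with p functions on hydrogen) in a conductor-like polarizable continuum model of dimethyl sulfoxide, and a barrier is counted from the separated molecules; the geometries were optimised in that medium too. A first figure is a 3.8 kcal/mol barrier in electronic energy above the separated molecules at B3LYP-D3(BJ)/ma-def2-SVP (with p functions on hydrogen) in a conductor-like polarizable continuum model of dimethyl sulfoxide. The second figure is a 6.2 kcal/mol barrier in electronic energy above the separated molecules at ωB97M-V/def2-TZVP//B3LYP-D3(BJ)/ma-def2-SVP (with p functions on hydrogen) in a conductor-like polarizable continuum model of dimethyl sulfoxide. The blind forecast of 12.0 kcal/mol for the barrier in electronic energy above the separated molecules at ωB97M-V/def2-TZVP//B3LYP-D3(BJ)/ma-def2-SVP (with p functions on hydrogen) in a conductor-like polarizable continuum model of dimethyl sulfoxide came out 5.8 kcal/mol too high. The step as a whole has a reaction energy in electronic energy between the separate, relaxed molecules of the two sides at ωB97M-V/def2-TZVP//B3LYP-D3(BJ)/ma-def2-SVP (with p functions on hydrogen) in a conductor-like polarizable continuum model of dimethyl sulfoxide that comes to -0.1 kcal/mol.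

Next, what makes up the climb. On the cost of reshaping the partners, the electronic distortion energy of partner B at B3LYP-D3(BJ)/ma-def2-SVP (with p functions on hydrogen) in a conductor-like polarizable continuum model of dimethyl sulfoxide, 16.2 kcal/mol, is larger than that of partner A, 8.8 kcal/mol. Set against that is an electronic interaction energy of -21.2 kcal/mol between the two distorted partners at the transition state at B3LYP-D3(BJ)/ma-def2-SVP (with p functions on hydrogen) in a conductor-like polarizable continuum model of dimethyl sulfoxide. The 8.8 kcal/mol of electronic energy to distort partner A, the 16.2 kcal/mol of electronic energy to distort partner B and the electronic interaction energy of -21.2 kcal/mol between them add up to the barrier of 3.8 kcal/mol in electronic energy above the separated molecules at B3LYP-D3(BJ)/ma-def2-SVP (with p functions on hydrogen) in a conductor-like polarizable continuum model of dimethyl sulfoxide.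

Then the orbitals. The two that face each other are the HOMO of partner A at -5.5 eV at B3LYP-D3(BJ)/ma-def2-SVP (with p functions on hydrogen) and the LUMO of partner B at -2.0 eV at B3LYP-D3(BJ)/ma-def2-SVP (with p functions on hydrogen). The gap from the HOMO of partner A to the LUMO of partner B at B3LYP-D3(BJ)/ma-def2-SVP (with p functions on hydrogen), 3.4 eV, is smaller than the gap from the HOMO of partner B to the LUMO of partner A at B3LYP-D3(BJ)/ma-def2-SVP (with p functions on hydrogen), 7.7 eV.

Now where the charge goes. Charges are IAO charges and bond orders are Wiberg bond orders in the IAO basis, at B3LYP-D3(BJ)/ma-def2-SVP (with p functions on hydrogen). Partner A has given up 0.48 e of charge at the transition state, and partner B has taken up 0.48 e of charge at the transition state. At the nucleophilic end the path shows C3 with a charge of -0.69 e at the reactant end of the path, then C3 with a charge of -0.51 e at the transition state. At the carbonyl end it shows C2 with a charge of 0.26 e at the reactant end of the path, then C2 with a charge of 0.20 e at the transition state.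

On to the geometry of the new bond. The path ends with C3-C2 at 1.61 Å at the product end of the path. The optimised saddle point has C3-C2 at 1.98 Å at the transition state. The forecast of 2.10 Å for C3-C2 came out 0.12 Å too long, which counts as a hit.

Last question: how far have the bonds come at the saddle point? The computed structure has a bond order of 0.52 for C3-C2, a bond order of 1.40 for C2-O5 and a bond order of 1.09 for C1-C3. C3-C2 stands at 60% of its change in bond order. The blind forecast that the transition state would be late does not hold: this is a central transition state.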